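Read as drawn, the furan `CC[c:4]1[cH:1][cH:8][cH:9]o1` carries an ethyl group on C4, one of the two ring carbons bonded to the oxygen, and the other such carbon, C9, bears only hydrogen. The alkene `[CH2:2]=[C:3](C#N)C#N` has both of its cyano groups on C3, and its other carbon, C2, is a methylene end. C4 and C9 are the two furan carbons that bond to the alkene, and two pairings are open. On the meta path, C4-C2 and C9-C3 form: `CC[c:4]1o[cH:9][cH:8][cH:1]1.N#C[C:3](C#N)=[CH2:2]>>CC[C@@:4]12O[C@@H:9]([CH:8]=[CH:1]1)[C:3](C#N)(C#N)[CH2:2]2`. On the ortho path, C4-C3 and C9-C2 form: `CC[c:4]1o[cH:9][cH:8][cH:1]1.N#C[C:3](C#N)=[CH2:2]>>CC[C@:4]12O[C@H:9]([CH:8]=[CH:1]1)[CH2:2][C:3]2(C#N)C#N`. In both, C1-C8 rises to a double bond and C2-C3 drops to a single bond, and the ring oxygen ends up bridging C4 and C9.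

The forecaster reasoned that C2 would be the carbon attacked first, and that negative charge would gather on C3 as that bond formed. Which furan end bonds to C2 should then decide the matter. The forecaster argued that on the ortho path positive charge would develop on C4, where the ethyl group and the ring oxygen would both stabilise it. On the meta path that charge would have to develop on C9, with only the oxygen to help it. The forecaster thought that the ethyl group would also raise the orbital coefficient at C9, and that this large coefficient would pair with the large one at C2. The forecaster expected that the ortho path would have the lower barrier, and it guessed a size for the gap between the two paths. Energies are given in electronic energy at ωB97M-V/def2-TZVP//B3LYP-D3(BJ)/def2-SVP in the gas phase, unless something else is named, and a barrier is counted from the separated molecules. The blind forecast that the ortho path would have the lower barrier holds: the barrier in electronic energy above the separated molecules at ωB97M-V/def2-TZVP//B3LYP-D3(BJ)/def2-SVP in the gas phase on the ortho path, 6.5 kcal/mol, is lower than that on the meta path, 10.7 kcal/mol. The blind forecast of 2.0 kcal/mol for the gap by which the ortho path would lie below the other, both barriers taken in electronic energy above the separated molecules at ωB97M-V/def2-TZVP//B3LYP-D3(BJ)/def2-SVP in the gas phase, came out 2.2 kcal/mol too small.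

Each path passes through a transition state in which the reacting atoms form a ring of six atoms. By bond order is meant the Wiberg bond order in the IAO basis, at B3LYP-D3(BJ)/def2-SVP. Two questions can be put to each path: how long the new bonds are, and how far each has come. The optimised meta geometry has C4-C2 at 1.85 Å and C9-C3 at 2.57 Å at the meta transition state. C4-C2 has made 62% of its change in bond order, and C9-C3 has made 22% of its change in bond order. Turning to the ortho path, the optimised geometry has C4-C3 at 2.82 Å and C9-C2 at 1.88 Å at the ortho transition state. C9-C2 has made 58% of its change in bond order, and C4-C3 has made 13% of its change in bond order.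

Between the two paths, the barrier in electronic energy above the separated molecules at ωB97M-V/def2-TZVP//B3LYP-D3(BJ)/def2-SVP in the gas phase of the ortho path lies 4.2 kcal/mol below that of the meta path. The ortho path is favoured over the meta path, of the paths computed.

As for the place of each saddle point along its path, the meta transition state is central, and the ortho transition state is early. Within each structure, the two new bonds can be compared. C4-C2 is further along than C9-C3 at the meta transition state, and at the ortho transition state, C9-C2 is further along than C4-C3. For the two products, the reaction energy in electronic energy between the separate, relaxed molecules of the two sides at ωB97M-V/def2-TZVP//B3LYP-D3(BJ)/def2-SVP in the gas phase on the meta path, -15.1 kcal/mol, and that on the ortho path, -15.9 kcal/mol, are about the same. Finally, the barrier in electronic energy above the separated molecules at B3LYP-D3(BJ)/def2-SVP in the gas phase on the meta path, 6.6 kcal/mol, is higher than that on the ortho path, 1.0 kcal/mol.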